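The bonds stay the same on both sides of this step. Every atom keeps its partners, and start and end are drawn alike: `[cH:4]1[c:5](-[c:2]2[cH:7]ccc[c:3]2C(F)([F:10])F)[c:6]([NH2:8])nc2c1cncn2`. I look for what moves. It is the bond C5-C2. That bond joins a benzene ring to a pyridine ring, and the pyridine ring is fused to a pyrimidine ring. What happens here is a biaryl-type turn through the plane. I go through the labels with care. Around C5-C2, C3 bears a trifluoromethyl group, C7 bears a hydrogen, C6 bears an amino group and C4 bears a hydrogen. Then I pair them up. In the flat form C6 lines up with C7, and C4 with C3. A forecast came first, blind to all numbers, and the calculation followed. Energies and structures stem from the neural network potential OrbMol v2.

The forecaster placed the rings at about a right angle at the start, reasoning that the trifluoromethyl group could not fit against the other ring without a large twist and that conjugation across the bond was too weak to pull them flatter. A weak contact between H8 and F10 was allowed to tilt the geometry a little away from that angle. The forecaster judged this flat form the easier crossing, as the trifluoromethyl group and the amino group lay on opposite sides and never met. Even so, both sides clashed at once. The trifluoromethyl group pressing on H4 was taken as the costly contact, its fluorines having little room to escape, though the group could rotate to stagger one of them. The amino group pressing on H7 was judged milder, as the nitrogen could pyramidalize and its hydrogens could bend away. Splaying of the exocyclic bonds, ring buckling and regained conjugation were counted as partial relief, and the lost contact from the start as a little added cost.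

I turn to the calculation and walk the path in order. The twist of one ring against the other goes from about 80° at the outset to 5° at the top and to about 80° at the finish. On the twist at the start the forecaster named 78°, which is about 2° too narrow. The torsion C6-C5-C2-C3 is 175° at the top. I hold the energy back for now and read the contacts. At the top, where C6 meets C7, H8···H7 is down to 1.84 Å. I turn across the molecule. At the top, where C4 meets C3, H4···F10 is down to 2.02 Å. I stay with the geometry a moment. At the outset C5-C2 is 1.49 Å, at the top 1.51 Å, at the finish 1.49 Å. At the outset the angle C5-C2-C3 is 123°, at the top 126°, at the finish 123°. The potential approximates ωB97M-V/def2-TZVPD. Now I set out the terms for the energy. Energies are gas-phase electronic energy, counted from the starting form. The path demands a climb of 20.3 kcal/mol to the saddle point. A single initial conformer stands behind the barrier. The forecast of 20.0 kcal/mol for the barrier lay 0.3 kcal/mol too low. The end lies at 0.1 kcal/mol against the start, which counts as level. The passage with C6 facing C3 was not computed.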